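From the drawing: in `FC(F)[C:5]#[N+:7][S-:8]` a difluoromethyl group sits on C5, and in `CO[C@@H](C)[CH:1]=[O:6]` the carbonyl carbon C1 carries one hydrogen and a stereocentre bearing a methoxy group and a methyl group. The product side is `CO[C@@H](C)[C@@H:1]1[S:8][N:7]=[C:5](C(F)F)[O:6]1`. As drawn, from left to right, this step is a 1,3-dipolar cycloaddition of a nitrile sulfide to a carbonyl group. The first molecule has a chain of C5, N7 and S8, with a triple bond C5-N7, a formal plus charge on N7 and a formal minus charge on S8. The second molecule is an aldehyde, with O6 doubly bonded to C1. The product is one neutral molecule holding a five-membered ring of two carbons, one oxygen, one nitrogen and one sulfur. Two bonds are new: C5-O6 and S8-C1. No atom leaves either molecule, and no connection between atoms is gone. C5-N7 is a double bond on the product side, and O6-C1 drops to a single bond. N7 and S8 carry no formal charge in the product. C1 now has four different neighbours: hydrogen, O6, S8 and the carbon with the methoxy group. The product drawing gives C1 a defined configuration. The geometries come from B3LYP-D3(BJ)/def2-SVP and stay the same at both levels; the energies are electronic, in the gas phase; by reaction energy is meant the difference between the separate, relaxed molecules of the two sides. This step's reaction energy reads -41.3 kcal/mol at B3LYP-D3(BJ)/def2-SVP and -49.1 kcal/mol at ωB97M-V/def2-TZVP, a shift of -7.8 kcal/mol. Within the class, over 63 counted steps, shifts run from -10.0 kcal/mol to -6.9 kcal/mol in eight cases of ten, with a median of -8.3 kcal/mol; among those counted, this step lies inside that span. With a further step of this class in hand, its reaction energy at B3LYP-D3(BJ)/def2-SVP less 8.3 kcal/mol stands for the one at ωB97M-V/def2-TZVP; 1.7 kcal/mol is the margin, as far as that span reaches from the median; the margin is on the shift between the two levels alone, not on how accurate either level is. Applied to this step, the rule turns -41.3 kcal/mol into -49.6 kcal/mol (less 8.3 kcal/mol), against -49.1 kcal/mol at ωB97M-V/def2-TZVP; the difference, 0.5 kcal/mol, is inside the margin.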